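`CS(=O)(=O)[N:2]=[N+:6]=[N-:8].Brc1ccc([C:7]#[CH:5])cc1`

Bonds to make, N2-C7 and N8-C5, and bonds to rework, N2-N6, N6-N8 and C7-C5, all in `CS(=O)(=O)[N:2]=[N+:6]=[N-:8].Brc1ccc([C:7]#[CH:5])cc1>>CS(=O)(=O)[n:2]1[n:6][n:8][cH:5][c:7]1-c1ccc(Br)cc1`. The step drawn here, read from left to right, is a 1,3-dipolar cycloaddition of an azide to an alkyne.

The azide partner is methanesulfonyl azide: a methyl group on a sulfur that carries two oxygens, with that sulfur bonded to N2. The chain then runs N2, N6, N8, with N2-N6 and N6-N8 drawn as double bonds, a formal plus charge on N6 and a formal minus charge on N8. N2 is the chain end that holds the sulfonyl group, and N8 is the bare end. The alkyne partner is a benzene ring carrying bromine and, para to it, the alkyne unit. C7-C5 is drawn as a triple bond. C7 bears the bromophenyl ring, and C5 is the alkyne end that bears a hydrogen.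

Each new bond joins one end of the azide chain to one alkyne carbon. N2, with its sulfonyl group, bonds to C7, with its bromophenyl ring. N8, bare, bonds to C5, with its hydrogen. The methyl group, the sulfonyl oxygens, the bromine and the benzene ring are bystanders, with none of their own bonds changing.

What is new in the product is a five-membered triazole ring made of N2, N6, N8, C5 and C7, with the formal charges of the azide gone. The sulfonyl group on N2 and the bromophenyl ring on C7 now stand on neighbouring ring atoms, and C5 bears its hydrogen next to N8.

Both barriers are electronic energies in the gas phase, counted from the separated molecules, on geometries from B3LYP-D3(BJ)/def2-SVP. 21.1 kcal/mol at B3LYP/def2-SVP, 12.3 kcal/mol at B3LYP-D3(BJ)/def2-SVP: this step's barrier moves by -8.8 kcal/mol between the two. The 125 steps of its class computed alike show -6.6 kcal/mol in the median for that change, eight of ten between -8.0 kcal/mol and -5.2 kcal/mol: this step lies under the lower end of that span. Add the class's median to a barrier at B3LYP/def2-SVP: in eight of ten or more of these steps the sum lay within 1.4 kcal/mol of the barrier at B3LYP-D3(BJ)/def2-SVP; on a next step of the class allow for as much. Tried on this step: 14.5 kcal/mol expected, 12.3 kcal/mol found at B3LYP-D3(BJ)/def2-SVP: off by 2.2 kcal/mol, outside the allowance.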